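Look at what our forecaster had in front of it: the structures, the bonds that change, the level, the medium and the question asked. It had no number of the calculation, so you should read its reasoning as reasoning from drawings alone. Here is the reaction as it was drawn: `CC(C)O[C@@H]1C[C@@H:1]2[CH:3]=[N:7][C@H:2]1[N:4]=[N:6]2>>CC(C)O[C@@H]1C[CH:1]=[CH:3][N:7]=[CH:2]1.[N:6]#[N:4]`.

Read the left side with me. C1 and C2 are the bridgeheads, and three two-atom bridges join them. One bridge is the azo unit, with N6 on C1 and N4 on C2. The second is the imine, with C3 on C1 and N7 on C2. The third is saturated: a methylene group stands on C1, and the carbon on C2 bears the isopropoxy group.

What has to happen? C1-N6 breaks, N4-C2 breaks, and N4 and N6 leave as dinitrogen. In the ring left behind, C1-C3 rises to a double bond, C2-N7 rises to a double bond, and N7-C3 drops to a single bond; in the departing dinitrogen, N6-N4 rises to a triple bond. The organic product is a six-membered ring that keeps the isopropoxy group.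

As drawn, from left to right, this step is a retro-Diels-Alder loss of dinitrogen from the bicyclic adduct of an azine and an alkene.

How high should the barrier be? The forecaster reasoned that the imine bridge would make the loss of dinitrogen easy. It pictured the orbitals on C1 and C2 overlapping with the imine pi bond as the two carbon-nitrogen bonds stretched. The isopropoxy group should have only a mild inductive effect. The forecaster concluded that the barrier would be moderate for a fragmentation of one molecule.

Where should the transition state lie? The forecaster argued that the step would be strongly exergonic. It expected the gain in conjugation to arrive as soon as the bonds lengthened, so the transition state should be reached early.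

And the two breaking bonds? The forecaster reasoned that the lone pair of the imine nitrogen could stabilise developing electron deficiency at C2 a little better. It expected N4-C2 to lag a little, with C1-N6 somewhat longer at the transition state. Both should be stretched beyond their normal single-bond lengths.

Now turn to the calculation. Energies are given in free energy (low modes after Grimme, 1 M) at ωB97M-V/def2-TZVP//B3LYP-D3(BJ)/def2-SVP in the gas phase and a barrier is counted from the reactant at its lowest located minimum, unless something else is named.

What does the climb come to? The calculation gives a 9.1 kcal/mol barrier above the reactant at its lowest located minimum, in free energy (low modes after Grimme, 1 M) at ωB97M-V/def2-TZVP//B3LYP-D3(BJ)/def2-SVP in the gas phase. The blind forecast of 25.0 kcal/mol for the barrier in free energy (low modes after Grimme, 1 M) above the reactant at its lowest located minimum at ωB97M-V/def2-TZVP//B3LYP-D3(BJ)/def2-SVP in the gas phase came out 15.9 kcal/mol too high.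

And the far side of the step? There you find a reaction energy that comes to -47.2 kcal/mol between the separate, relaxed molecules of the two sides, in free energy (low modes after Grimme, 1 M) at ωB97M-V/def2-TZVP//B3LYP-D3(BJ)/def2-SVP in the gas phase.

How many stages does the path have? The path has a single stage.

Let us walk to the saddle point, bond by bond, starting at C1. The optimised structures give a C1-N6 distance of 1.51 Å at the reactant end of the path, and then a C1-N6 distance of 1.88 Å at the transition state. The forecast of 2.10 Å for C1-N6 came out 0.22 Å too long.

Cross over to C2. Here you have an N4-C2 distance of 1.50 Å at the reactant end of the path, and then an N4-C2 distance of 1.78 Å at the transition state. The forecast of 2.00 Å for N4-C2 came out 0.22 Å too long.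

Lengths tell you about the atoms; what about the electrons? Charges are IAO charges and bond orders are Wiberg bond orders in the IAO basis, at B3LYP-D3(BJ)/def2-SVP.

The saddle point carries a bond order of 0.54 for C1-N6 at the transition state and a bond order of 0.60 for N4-C2. Around those two bonds, the ring atoms show a bond order of 1.26 for C1-C3, a bond order of 1.27 for C2-N7 and a bond order of 1.57 for N7-C3. The departing nitrogens show a bond order of 2.34 for N6-N4.

What do those nitrogens carry in charge? The computed reactant has N6 with a charge of -0.10 e at the reactant end of the path, and the saddle point has N6 with a charge of -0.06 e at the transition state. For its partner, you read N4 with a charge of -0.11 e at the reactant end of the path, and then N4 with a charge of -0.07 e at the transition state.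

How far have the breaking bonds come? C1-N6 has made 42% of its change in bond order, and N4-C2 has made 37% of its change in bond order. The two breaking bonds have made 39% of their change in bond order on average. The blind forecast that the transition state would be early holds: this is an early transition state.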